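In `COC(=O)[C@H]1[C@H](C(F)(F)F)[C@H:1]2[CH:3]=[N:2][C@@H:9]1[N:4]=[N:6]2>>COC(=O)[C@H]1[C@H](C(F)(F)F)[CH:1]=[CH:3][N:2]=[CH:9]1.[N:6]#[N:4]`, two bonds have to break, C1-N6 and N4-C9, and the drawing marks no bond that forms. The carbon bearing the trifluoromethyl group stays joined to C1, and the carbon bearing the ester group stays joined to C9. These two carbons, with C1, C3, N2 and C9, make up the six-membered ring of the product.

What happens to the bonds that remain between the reacting atoms? C1-C3 rises to a double bond, and so does C9-N2. N2-C3 drops to a single bond. N6-N4 becomes the triple bond of the departing dinitrogen.

As drawn, from left to right, this step is a retro-Diels-Alder loss of dinitrogen from the bicyclic adduct of an azine and an alkene.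

Which structures carry the energies? The saddle point and the minima on both sides were optimised at B3LYP-D3(BJ)/def2-SVP. The levels M06-2X/6-311+G(d,p) and PBE0-D3(BJ)/def2-TZVP are single points on those structures. Two questions are open: how high is the barrier at each level, and how much energy separates the two sides?

Take the barrier, starting from the level of the optimisation. Here the level here is B3LYP-D3(BJ)/def2-SVP in the gas phase and the kind of energy electronic energy, save where another is named; a barrier is measured from the reactant at its lowest located minimum. For this saddle point the calculation finds a 7.7 kcal/mol barrier at B3LYP-D3(BJ)/def2-SVP in the gas phase, in electronic energy, above the reactant at its lowest located minimum. The first single point gives a 10.1 kcal/mol barrier at M06-2X/6-311+G(d,p)//B3LYP-D3(BJ)/def2-SVP in the gas phase, in electronic energy, above the reactant at its lowest located minimum. The second single point gives a 10.6 kcal/mol barrier at PBE0-D3(BJ)/def2-TZVP//B3LYP-D3(BJ)/def2-SVP in the gas phase, in electronic energy, above the reactant at its lowest located minimum.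

Now the two ends of the step, the bicyclic reactant on one side and the new ring with dinitrogen on the other. In the same order of levels, the step has a -31.2 kcal/mol reaction energy at B3LYP-D3(BJ)/def2-SVP in the gas phase, in electronic energy, between the separate, relaxed molecules of the two sides. Next comes a -34.7 kcal/mol reaction energy at M06-2X/6-311+G(d,p)//B3LYP-D3(BJ)/def2-SVP in the gas phase, in electronic energy, between the separate, relaxed molecules of the two sides. The third entry is a -27.0 kcal/mol reaction energy at PBE0-D3(BJ)/def2-TZVP//B3LYP-D3(BJ)/def2-SVP in the gas phase, in electronic energy, between the separate, relaxed molecules of the two sides.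

What separates each single-point barrier from the barrier at the level of the optimisation? From B3LYP-D3(BJ)/def2-SVP to M06-2X/6-311+G(d,p)//B3LYP-D3(BJ)/def2-SVP the barrier, counted from the reactant at its lowest located minimum, rises by 2.4 kcal/mol; both barriers are in electronic energy in the gas phase. For the remaining level, from B3LYP-D3(BJ)/def2-SVP to PBE0-D3(BJ)/def2-TZVP//B3LYP-D3(BJ)/def2-SVP the barrier, counted from the reactant at its lowest located minimum, rises by 2.9 kcal/mol; both barriers are in electronic energy in the gas phase.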